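`c1ccc([C:3]2=[N:2][C@H:9](c3ccccc3)[CH2:4]2)cc1>>c1ccc([C:3](/[N:2]=[CH:9]/c2ccccc2)=[CH2:4])cc1`

`FC(F)(F)O[C@H:9]1[CH2:4][C:3](c2ccccc2)=[N:2]1>>FC(F)(F)O/[CH:9]=[N:2]/[C:3](c1ccccc1)=[CH2:4]`

One class holds both reactions shown: taken from left to right as drawn, either one is a four-electron ring opening of a 1-azetine.

The one change between the two structures is the group on C9: a phenyl ring in the phenyl member, a trifluoromethoxy group in the trifluoromethoxy member. On the left-hand side of each reaction I see a four-membered ring of three carbons and one nitrogen, with a carbon-nitrogen double bond in the ring. On the right-hand side that ring is gone, and what stands there is an open chain running from C4 through C3 and N2 to C9. The bond changes read the same way in both members. C4-C9 breaks, and this is what opens the ring. C3-N2 drops to a single bond. N2-C9 rises to a double bond. C4-C3 rises to a double bond, which makes C4 a terminal methylene on the right-hand side. The changed group sits directly on C9 on both sides, and C9 is itself one of the atoms whose bonds change. On the left-hand side C9 is a ring carbon and a stereocentre, bearing the group and one hydrogen. On the right-hand side it is the chain end, doubly bonded to N2, and it bears the same two. The phenyl ring is joined to C9 through a ring carbon, the trifluoromethoxy group through its oxygen, with the three fluorines one carbon further off.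

Reaction energies are ranked with their signs, the more negative being the lower, and not ranked at 1.0 kcal/mol or less apart; one definition serves both members: right-hand side less left-hand side, taken between the reactant and the product, each at its lowest located minimum; the same structures, optimised at B3LYP-D3(BJ)/def2-SVP, are used for both kinds of energy, and the harmonic frequencies come from that level; what is compared throughout is the reaction energy at B3LYP-D3(BJ)/def2-SVP in the gas phase; zero-point correction means adding, for each molecule, the energy that its harmonic vibrations keep at absolute zero.

For the reaction energy in electronic energy the calculation returns -8.3 kcal/mol for the phenyl member and -6.8 kcal/mol for the trifluoromethoxy member: a difference of 1.5 kcal/mol, and the phenyl member lies lower.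

The phenyl member has a reaction energy of -9.0 kcal/mol in the zero-point-corrected energy, the trifluoromethoxy member one of -7.7 kcal/mol; the two differ by 1.3 kcal/mol, with the phenyl member the lower.

The trifluoromethoxy member's reaction energy less the phenyl member's equals the energy of an exchange on paper, in which the trifluoromethoxy member's reaction runs forwards and the phenyl member's backwards.

From electronic energy to the zero-point-corrected energy, -0.7 kcal/mol is the shift of the phenyl member's reaction energy and -0.9 kcal/mol that of the trifluoromethoxy member's; the difference reads +1.5 kcal/mol in electronic energy and +1.3 kcal/mol in the zero-point-corrected energy and so changes by 0.2 kcal/mol.

For 313 counted pairs from 264 reactions of the class, one reaction energy shifts by 0.9 kcal/mol and a pair's difference by 0.2 kcal/mol (median sizes); in eight pairs out of ten the difference changes by 0.3 kcal/mol at most; a lower member is named in electronic energy in 232 pairs; in the zero-point-corrected energy that member stays lower in 228, gives way in none, and the call is too close in 4; this pair is one of the pairs counted for the class.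

On a further pair from this class, take the difference as it stands in electronic energy and use that value in the zero-point-corrected energy: eight pairs out of ten stay within 0.3 kcal/mol; in 228 of the 232 ranked pairs the lower member stays the same; a difference changes by 0.2 kcal/mol in the median, a reaction energy on its own shifts by 0.9 kcal/mol: at least twice as much; agreement between the two settings is counted; the accuracy of the harmonic treatment is a separate matter.

In this pair the difference changes by 0.2 kcal/mol, within the rule's 0.3 kcal/mol; and the phenyl member keeps the lower reaction energy from electronic energy to the zero-point-corrected energy.

How often such an estimate holds was counted on some computed cases of the class; for further cases it may hold less often.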